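`CC[CH:8]=[N+:9]=[N-:2].c1cc(C[C:6]#[CH:5])co1>>CC[C@H:8]1[N:9]=[N:2][C:6](Cc2ccoc2)=[CH:5]1`

`CC(=O)[CH:8]=[N+:9]=[N-:2].c1cc(C[C:6]#[CH:5])co1>>CC(=O)[C@@H:8]1[N:9]=[N:2][C:6](Cc2ccoc2)=[CH:5]1`

The two reactions drawn here belong to one class: read from left to right, each is a 1,3-dipolar cycloaddition of a diazo compound to an alkyne.

The single change between the two structures is the group on C8: an ethyl group in the ethyl member, an acetyl group in the acetyl member. Each diazo compound is a chain of three atoms, C8, N9 and N2, with C8 carrying one hydrogen and that group, N9 formally positive and N2 formally negative. The partner in both members is one terminal alkyne: C5 carries a hydrogen, and C6 carries a methylene group that links it to a furan ring. The furan ring takes no part in the bond changes as drawn. Two bonds form in both members, C8-C5 and N2-C6, and no bond breaks. C8-N9 drops to a single bond, and C5-C6 drops to a double bond. The changed group sits directly on C8, an atom that gains a bond; the acetyl group is attached there through its carbonyl carbon, the ethyl group through its methylene carbon. Each product holds a five-membered ring of C8, N9, N2, C6 and C5, with a double bond between N9 and N2. C8 is the one saturated atom of that ring, a stereocentre bearing hydrogen and the ethyl or acetyl group.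

For either member a barrier is the height above the separated molecules; electronic energy and the level B3LYP-D3(BJ)/def2-SVP hold for every barrier here; the geometries come from the gas phase for both media; two barriers that lie 1.0 kcal/mol or less apart count as too close to call. In the gas phase, the ethyl member has a barrier of 10.0 kcal/mol and the acetyl member one of 13.3 kcal/mol; the ethyl member's is the lower by 3.3 kcal/mol. In a conductor-like polarizable continuum model of acetonitrile the calculation gives 11.5 kcal/mol for the ethyl member and 16.8 kcal/mol for the acetyl member; the ethyl member's is the lower by 5.3 kcal/mol. Set against the gas phase, the conductor-like model of acetonitrile moves the ethyl member's barrier by +1.5 kcal/mol and the acetyl member's by +3.5 kcal/mol; with its sign, as the acetyl member's barrier less the ethyl member's, the gap reads +3.3 kcal/mol and then +5.3 kcal/mol: a move of 2.0 kcal/mol. Taking the counted pairs of the class together, 326 pairs of 312 reactions, by size, the median move is 1.5 kcal/mol for a barrier and 0.6 kcal/mol for a gap, and eight gaps of ten move by 1.4 kcal/mol or less; where the gap is called in the gas phase, in 225 pairs, the order holds in the conductor-like model of acetonitrile in 203, turns in 1 and is too close to call in 21; this pair is one of those counted. For a further pair of this class, the gap in the gas phase carries over to the conductor-like model of acetonitrile as it is, within 1.4 kcal/mol in eight cases of ten; the barriers themselves move at least twice as far: 1.5 kcal/mol in the median against 0.6 kcal/mol; these numbers are on the change of medium alone, not on how true the continuum model is. With 2.0 kcal/mol, the move of this pair's gap lies beyond the 1.4 kcal/mol that eight of ten keep; and the order stands: the lower barrier is the ethyl member's in the gas phase and in the conductor-like model of acetonitrile.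

How often such an estimate holds was counted on some computed cases of the class; for further cases it may hold less often.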